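The groups at the reacting atoms can be read straight off the drawing, `[CH2:5]=[CH2:8].O=[CH:9]O>>O=[C:9](O)[CH2:8][CH3:5]`: C9 carries a doubly bonded oxygen, a hydroxyl oxygen and a hydrogen, while C5 and C8 carry hydrogens alone. What changes in this step is this: a carbon-carbon bond forms, a carbon-hydrogen bond forms, a carbon-hydrogen bond breaks and a carbon-carbon double bond becomes a single bond; the class of this step holds steps that start from two molecules, taken from a public data set and computed anew, that share one pattern of such changes with it. In the steps of one class the same bonds change and the same ones share an atom; the members have at most 10 non-hydrogen atoms.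

One partner is ethylene, `[CH2:5]=[CH2:8]`, in which C5 and C8 are joined by a double bond and each bears two hydrogens. Neither alkene carbon carries a substituent, so the two ends are alike as drawn, and the labels alone tell C5 from C8. The other partner is formic acid, `O=[CH:9]O`, where H9 is the one hydrogen on C9. In this step the C9-H9 bond breaks. The hydrogen H9 moves to C5, where the C5-H9 bond forms. C9 attaches to the other alkene carbon as the C8-C9 bond forms, and C8-C5 drops to a single bond. At the saddle point the reacting atoms C5, C8, C9 and H9 form a ring of four atoms. In the product, propanoic acid, `[CH3:5][CH2:8][C:9](=O)O`, C9 now bears C8 in place of its hydrogen, C8 is a methylene carbon, and C5 is a methyl end.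

The geometries come from B3LYP-D3(BJ)/def2-SVP; the barriers, electronic energies in the gas phase, count from the separated molecules. This step's barrier is 77.4 kcal/mol at B3LYP/def2-SVP and 74.2 kcal/mol at B3LYP-D3(BJ)/def2-SVP: it moves by -3.2 kcal/mol. Eight of ten of the 86 steps of its class computed alike show a move between -7.4 kcal/mol and -4.2 kcal/mol, with a median of -5.7 kcal/mol: this step lies over the upper end of that span. For a next step of this class computed alike, add the class's median to its barrier at B3LYP/def2-SVP and allow 1.7 kcal/mol either way for the barrier at B3LYP-D3(BJ)/def2-SVP: in the class itself that held for eight of ten or more of the steps. With nothing added this step's barriers at B3LYP/def2-SVP and at B3LYP-D3(BJ)/def2-SVP lie 3.2 kcal/mol apart; with the median added the sum reads 71.7 kcal/mol and misses by 2.5 kcal/mol: outside the allowance. The 86 steps counted include this step.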